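Which groups sit on the reacting atoms? The alkyne `CO[C:2]#[CH:1]` carries a methoxy group on C2, joined through its oxygen, and its terminal carbon C1 bears one hydrogen. In the borane `c1ccc2c(c1)O[BH:4]O2`, B4 bears H4 and two oxygens. Those two oxygens and two neighbouring carbons of a benzene ring complete a five-membered ring with the boron.

What does the step join? The reaction as drawn is `CO[C:2]#[CH:1].c1ccc2c(c1)O[BH:4]O2>>CO/[CH:2]=[CH:1]/[B:4]1Oc2ccccc2O1`. The step drawn here, read from left to right, is a hydroboration of an alkyne by a free monomeric borane, boron and hydrogen adding to one side over four centres.

Which bonds change? C1-B4 forms, and C2-H4 forms. B4-H4 breaks. C1-C2 is drawn as a triple bond in the alkyne and as a double bond in the product. Boron thus ends up on the terminal carbon, and the hydrogen from boron on the carbon with the methoxy group.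

What is new in the product `CO/[CH:2]=[CH:1]/[B:4]1Oc2ccccc2O1`? C1 now bears boron and its original hydrogen, C2 bears the methoxy group and the former H4, and B4 bears C1 in place of H4. Across the new double bond, boron and the methoxy group are drawn on opposite sides.

Both barriers count from the separated molecules, at B3LYP-D3(BJ)/def2-SVP in the gas phase, with geometries and harmonic frequencies of that level; in this class two molecules meet at the saddle point. No vibration is ever at rest; what all of them keep at absolute zero is the zero-point energy, and its change enters the barrier. This step's barrier is 19.5 kcal/mol in electronic energy and 19.3 kcal/mol with zero-point energy: a correction of -0.2 kcal/mol. Counted over 76 of the class's steps, the correction has a median of +1.8 kcal/mol; the middle four fifths reach from +0.1 kcal/mol to +2.2 kcal/mol; the step told here lies under that range. With 1.8 kcal/mol added, the electronic barrier met the barrier with zero-point energy within 1.7 kcal/mol in at least four of five counted steps; the same serves for a further step of the class. Here: 21.3 kcal/mol by the sum, 19.3 kcal/mol by the calculation: 2.0 kcal/mol apart, outside the margin.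

How often such an estimate holds was counted on some computed cases of the class; for further cases it may hold less often.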